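The bonds to make and break can be read off `COc1cccc([C@@H:6]2[CH:3]=[CH:9][CH2:8][S@:2](=O)[O:1]2)c1>>COc1cccc(/[CH:6]=[CH:3]/[CH:9]=[CH2:8])c1.O=[S:2]=[O:1]`: C8-S2 and C6-O1 break. The step drawn here, read from left to right, is a retro-hetero-Diels-Alder loss of sulfur dioxide from a sultine to a diene. On the left stands a single molecule built on a six-membered ring of C6, C3, C9, C8, S2 and O1. C6 is the ring carbon bonded to O1; it carries one hydrogen and an aryl ring with a methoxy group meta to the point of attachment. C3 and C9 carry one hydrogen each and share the double bond of the six-membered ring. C8 is a methylene carbon bonded to C9 and S2. S2 is bonded to C8 and O1 and has a second, unlabelled oxygen double-bonded to it. C6 and S2 are both drawn as stereocentres. On the right stand two separate molecules. One is an open-chain diene with the carbons in the row C6, C3, C9, C8. C6 is the diene end that bears the aryl ring, and C8 is the bare methylene end. The other is sulfur dioxide, in which S2 holds O1 and the unlabelled oxygen. C3-C6 rises to a double bond. C8-C9 rises to a double bond as well. C9-C3 drops to a single bond, and O1-S2 rises to a double bond. The aryl ring and C9 are drawn trans across the C3-C6 double bond, and the diene has no stereocentre as drawn. Reaction energies are differences between the separate, relaxed molecules of the two sides; one set of geometries, optimised at B3LYP-D3(BJ)/def2-SVP, serves both levels; the comparison is of electronic energies in the gas phase. This step's reaction energy is 9.9 kcal/mol at B3LYP-D3(BJ)/def2-SVP and 5.2 kcal/mol at ωB97M-V/def2-TZVP; that is a shift of -4.7 kcal/mol. For this class (326 counted steps), the median shift is -5.8 kcal/mol, with eight of ten between -6.9 kcal/mol and -4.1 kcal/mol; this step is among those counted and lies inside that span. Given a further step of the class, the estimate of the reaction energy at ωB97M-V/def2-TZVP is the value at B3LYP-D3(BJ)/def2-SVP less 5.8 kcal/mol, with a margin of 1.7 kcal/mol, that span's farthest reach from its median; the margin tells how well the one level can stand in for the other in this class, not how accurate either is. For this step the rule yields 9.9 kcal/mol less 5.8 kcal/mol, that is 4.1 kcal/mol; at ωB97M-V/def2-TZVP the calculation gives 5.2 kcal/mol; the difference, 1.1 kcal/mol, is inside the margin.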